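`CCC[C:5](=[CH2:4])[N-:8][N+:6]#[C:7]c1ccccc1`

Study notes, one step. Beside the reacting atoms sit a phenyl group on C7 and an unbranched propyl chain on C5, while C4 carries two hydrogens and nothing else. The step as drawn: `CCC[C:5](=[CH2:4])[N-:8][N+:6]#[C:7]c1ccccc1>>CCC[C:5]1=[N:8][N:6]=[C:7](c2ccccc2)[CH2:4]1`. The step drawn here, read from left to right, is a 1,5-electrocyclisation of an N-vinyl nitrile imine.

The reactant `[CH2:4]=[C:5](CCC)[N-:8][N+:6]#[C:7]c1ccccc1` holds an open chain of five reacting atoms, running C4, C5, N8, N6, C7. C4 is the methylene end of a carbon-carbon double bond, and C5 is the other end of it. Besides the propyl chain, C5 is bonded to N8. N8 has a formal negative charge and carries no hydrogen. It is singly bonded to N6, which has a formal positive charge. N6 is triply bonded to C7, and the phenyl group is the one other substituent on C7. The two ends of the chain, C4 and C7, have no bond between them in the reactant.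

What is new in the product `CCC[C:5]1=[N:8][N:6]=[C:7](c2ccccc2)[CH2:4]1` is a five-membered ring of three carbons and two adjacent nitrogens. C7-C4 forms and closes it, and this is the one new bond of the step. N8-C5 rises to a double bond, and C5-C4 drops to a single bond. C7-N6 is drawn triple in the reactant and double in the product. The formal charges on both nitrogens are gone. C4 now bears its two hydrogens between two ring carbons, C5 bears the propyl chain, and C7 bears the phenyl group.

On geometries from B3LYP-D3(BJ)/def2-SVP throughout: electronic energies in the gas phase, with barriers from the reactant at its lowest located minimum. This step's barrier reads 17.0 kcal/mol at B3LYP-D3(BJ)/def2-SVP and 15.9 kcal/mol at B3LYP-D3(BJ)/def2-TZVP, a move by -1.1 kcal/mol. In its class, 52 steps computed alike, the same change comes to -1.1 kcal/mol in the median and to between -1.4 kcal/mol and -0.9 kcal/mol in eight of ten: this step lies inside that span. A next step of this class computed alike: its barrier at B3LYP-D3(BJ)/def2-SVP plus the class's median, give or take 0.3 kcal/mol, is what to expect at B3LYP-D3(BJ)/def2-TZVP: it held in eight of ten or more of these steps. On this step itself 17.0 kcal/mol with the median added gives 15.9 kcal/mol, 0.0 kcal/mol from the 15.9 kcal/mol at B3LYP-D3(BJ)/def2-TZVP: within that allowance; taken as it is, the barrier at B3LYP-D3(BJ)/def2-SVP misses that at B3LYP-D3(BJ)/def2-TZVP by 1.1 kcal/mol; this step is one of the 52 steps counted.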